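Exam question: for the reaction `C/[CH:8]=[N+:1](/C)[O-:2].CC(C)/[CH:6]=[CH:3]\C>>CC(C)[C@H:6]1[C@H:8](C)[N:1](C)[O:2][C@H:3]1C`, which bonds change, how high is the barrier, and where along the path does the transition state lie?

The bonds change in a ring of five atoms: C8, N1 and O2 come from one reactant, C6 and C3 from the other. As drawn, from left to right, this step is a 1,3-dipolar cycloaddition of a nitrone to an alkene.

One reactant is `C/[CH:8]=[N+:1](/C)[O-:2]`. In it C8 bears a methyl group and a hydrogen and stands double-bonded to N1; N1 bears a methyl group and the positive charge, and its single bond leads to O2, which holds the negative charge. The other reactant is `CC(C)/[CH:6]=[CH:3]\C`. Here a double bond joins C6 and C3; C6 bears an isopropyl group and a hydrogen, C3 a methyl group and a hydrogen.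

The drawn product is `CC(C)[C@H:6]1[C@H:8](C)[N:1](C)[O:2][C@H:3]1C`, a neutral ring of five atoms in which N1 and O2 stay bonded to each other. It carries a methyl group on N1, a methyl group on C8, an isopropyl group on C6 and a methyl group on C3. Two bonds form, C8-C6 and O2-C3. C8-N1 drops to a single bond, and C6-C3 drops to a single bond. C8 and O2, the two ends of the chain through N1, each take up one carbon of the alkene: C8 goes to C6 and O2 goes to C3. The transition state has the endo shape, with the methyl group as the reference group.

The setting, unless another is named: electronic energy, B3LYP-D3(BJ)/def2-SVP, the gas phase, with a barrier measured from the complex of the two partners. Bond orders are Wiberg bond orders in the IAO basis.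

The atom pairs to watch are C8 with C6 and O2 with C3. Once 26% of the stretch of the path in which the bonds change lies behind, the electronic energy at B3LYP-D3(BJ)/def2-SVP in the gas phase has come to 15.0 kcal/mol above the complex of the two partners; C8-C6 measures 2.46 Å (bond order 0.15), O2-C3 measures 2.32 Å (0.15).

Where does the transition state lie? The transition state is reached at 47% of the stretch of the path in which the bonds change.

How high does it stand? The calculation finds a 19.6 kcal/mol barrier at B3LYP-D3(BJ)/def2-SVP in the gas phase, in electronic energy, above the complex of the two partners. Beside it stands a 23.3 kcal/mol barrier at ωB97M-V/def2-TZVP//B3LYP-D3(BJ)/def2-SVP in the gas phase, in electronic energy, above the complex of the two partners.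

How far have the two forming bonds come at that point? At the transition state the two forming bonds stand, on average, at 39% of their change in bond order; under 40% counts as early and over 60% as late, so it is early; the per cent of the stretch measures something else, the place on the way. The path runs in one stage.

The same two pairs, C8 with C6 and O2 with C3, are the ones to read again. Once 100% of the stretch of the path in which the bonds change lies behind, the electronic energy at B3LYP-D3(BJ)/def2-SVP in the gas phase has come to 12.6 kcal/mol below the complex of the two partners; C8-C6 measures 1.61 Å (bond order 0.94), O2-C3 measures 1.52 Å (0.89).

At 100% of that stretch the path is not yet at its end: the energy there lies 6.8 kcal/mol above the minimum at the product end of the path. The step has a reaction energy of -19.4 kcal/mol at B3LYP-D3(BJ)/def2-SVP in the gas phase, in electronic energy, between the minima at the two ends of the path.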